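The ring in `FC(F)(F)[C:8]1=[C:2](c2ccccc2)[O:7][C:4](=[O:6])[C:1]1=[O:9]` has five atoms. C4 and C1 are neighbouring carbonyl carbons, C4 bearing O6 and C1 bearing O9. O7 is the ring oxygen between C4 and C2. C2 carries the phenyl group, and C8, joined to both C2 and C1, carries the trifluoromethyl group.

As drawn, the reaction runs `FC(F)(F)[C:8]1=[C:2](c2ccccc2)[O:7][C:4](=[O:6])[C:1]1=[O:9]>>[O+:6]#[C-:4].FC(F)(F)[C:8]([C:2](c1ccccc1)=[O:7])=[C:1]=[O:9]`. As drawn, from left to right, this step is a loss of carbon monoxide from a furan-2,3-dione to an alpha-oxoketene. Two bonds break, O7-C4 and C4-C1. C4 leaves with O6 as `[C-]#[O+]`. The four remaining ring atoms stay joined in `[O:9]=[C:1]=[C:8]([C:2](=[O:7])c1ccccc1)C(F)(F)F`, with C1 now the middle carbon of the ketene and O7 the oxygen of the ketone next to the phenyl group.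

From the structures alone, the forecaster reasoned that O7-C4 would be the weaker of the two bonds. Stretching that bond should turn O7 into something like an enolate oxygen and give C4 cationic character supported by O6. That charge separation was thought to spread through C8, C1 and O9, and O7-C4 should therefore lengthen first. C4-C1 was expected to lag and to break once the ring had largely opened. The forecaster mistakenly thought the trifluoromethyl group on C8 would work against negative charge at C1 and O9, though this electron-withdrawing group in fact stabilises nearby negative charge. The phenyl group on C2 was expected to help to spread the charge on O7 (probably wrongly, as a group on an enolate's middle carbon cannot take up that charge by resonance), and the forecaster judged the barrier from the balance of the two supposed effects. The forecaster reasoned that bond breaking would dominate and that the transition state would come late, past the midpoint. It concluded that no intermediate would appear and that the path would run in a single stage.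

Now to the calculation. Unless something else is named, an energy here is an electronic energy at B3LYP-D3(BJ)/def2-SVP in the gas phase, and a barrier is counted from the minimum at the reactant end of the path. Bond orders are Wiberg bond orders in the IAO basis and charges are IAO charges. The atoms to watch along the path are O7, C4 and C1. 2% into the stretch of the path in which the bonds change, the electronic energy at B3LYP-D3(BJ)/def2-SVP in the gas phase stands at 7.1 kcal/mol above the minimum at the reactant end of the path; O7-C4 is 1.48 Å long (bond order 0.87), C4-C1 is 1.62 Å long (0.84).

Which of the two bonds at C4 goes first? The blind forecast that O7-C4 would change before C4-C1 along the path holds: along the path O7-C4 changes before C4-C1. Bond by bond, O7-C4 is half changed at 25% of the stretch of the path in which the bonds change, and C4-C1 is half changed at 43% of that stretch.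

How many stages does the path run in? The blind forecast that the path would run in one stage holds: along the path the bonds change in one stage.

Where does the transition state lie? The transition state comes at 53% of the stretch of the path in which the bonds change. The blind forecast that the transition state would be late holds: judged by how far the bond changes have come, the transition state is late.

How high is it? The calculation gives a barrier in electronic energy above the minimum at the reactant end of the path at B3LYP-D3(BJ)/def2-SVP in the gas phase that comes to 32.1 kcal/mol. Beside it stands a barrier in electronic energy above the minimum at the reactant end of the path at ωB97M-V/def2-TZVP//B3LYP-D3(BJ)/def2-SVP in the gas phase that comes to 29.6 kcal/mol. The blind forecast of 31.0 kcal/mol for the barrier in electronic energy above the minimum at the reactant end of the path at B3LYP-D3(BJ)/def2-SVP in the gas phase lies 1.1 kcal/mol under the calculated value and counts as a hit.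

Next, the same three atoms again: O7, C4 and C1. 99% into the stretch of the path in which the bonds change, the electronic energy at B3LYP-D3(BJ)/def2-SVP in the gas phase stands at 27.9 kcal/mol above the minimum at the reactant end of the path; O7-C4 is 2.50 Å long (bond order 0.06), C4-C1 is 2.70 Å long (0.05). The point at 99% of that stretch is not the path's end: its energy stands 6.7 kcal/mol above the minimum at the product end of the path. The calculation assigns the step a 21.2 kcal/mol reaction energy in electronic energy between the minima at the two ends of the path at B3LYP-D3(BJ)/def2-SVP in the gas phase. With the geometries unchanged, a better level, ωB97M-V/def2-TZVP, gives this step a reaction energy of +13.1 kcal/mol.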